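Take the starting material, `c1ccc(/[CH:8]=[CH:5]/[O:4][CH2:2][CH:6]=[CH2:1])nc1`, and start with what sits on the reacting atoms. C8 carries a pyridine ring, attached through the carbon next to the ring nitrogen, plus one hydrogen, and it is double-bonded to C5. C5 bears O4, and O4 leads into an allyl group: the methylene C2, then C6, then the terminal methylene C1, with a double bond between C6 and C1. That is the layout of a Claisen rearrangement: `c1ccc(/[CH:8]=[CH:5]/[O:4][CH2:2][CH:6]=[CH2:1])nc1>>c1ccc([C@@H:8]([CH2:1][CH:6]=[CH2:2])[CH:5]=[O:4])nc1`. The new bond C8-C1 forms and O4-C2 breaks. C5-O4 rises to a double bond, which gives the aldehyde, and C2-C6 rises to a double bond as well. C8-C5 and C6-C1 drop to single bonds. The six atoms C8, C5, O4, C2, C6 and C1 make up the ring at the transition state.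

Both paths make and break these same bonds. They are named for the shape of that ring, chair and boat. The drawn products are mirror images: the chair path is drawn ending at `C=CC[C@@H](C=O)c1ccccn1` and the boat path at `C=CC[C@H](C=O)c1ccccn1`. The handedness drawn at C8 is arbitrary, since the reactant is achiral and each path gives both enantiomers.

The forecaster reasoned that the chair would keep the ring bonds staggered, while the boat would force them to eclipse. It reasoned that the boat would also give poorer overlap for the forming bond between C1 and C8. It reasoned that the pyridine ring would conjugate at C8 and lower both barriers somewhat, but that this help would be on offer in both shapes. The forecaster expected that the chair path would have the lower barrier, and it guessed the size of the gap as well.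

Barriers are counted from the reactant at its lowest located minimum; unless something else is named they are given in electronic energy, in the gas phase, at ωB97M-V/def2-TZVP//B3LYP-D3(BJ)/def2-SVP. On the two shapes: the blind forecast that the chair path would have the lower barrier holds: the barrier in electronic energy above the reactant at its lowest located minimum at ωB97M-V/def2-TZVP//B3LYP-D3(BJ)/def2-SVP in the gas phase on the boat path, 37.6 kcal/mol, is higher than that on the chair path, 32.5 kcal/mol. As for the size of the gap, the blind forecast of 6.0 kcal/mol for the gap by which the chair path would lie below the other, both barriers taken in electronic energy above the reactant at its lowest located minimum at ωB97M-V/def2-TZVP//B3LYP-D3(BJ)/def2-SVP in the gas phase, came out 0.9 kcal/mol too large, which counts as a hit.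

Now to the transition states themselves, where the two bonds to watch are C8-C1, which forms, and O4-C2, which breaks. The bond orders are of Wiberg's kind, in the IAO basis, at B3LYP-D3(BJ)/def2-SVP. On the chair path the optimised structure has 2.38 Å for C8-C1 and 1.95 Å for O4-C2 at the chair transition state. C8-C1 stands at 29% of its change in bond order, and O4-C2 stands at 56% of its change in bond order. O4-C2 is further along than C8-C1 at the chair transition state.

The boat path passes through the same six atoms in its other shape. Its optimised structure has 2.45 Å for C8-C1 and 2.01 Å for O4-C2 at the boat transition state. C8-C1 stands at 26% of its change in bond order, and O4-C2 stands at 62% of its change in bond order. O4-C2 is further along than C8-C1 at the boat transition state. The transition state is central in both paths.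

Between the two shapes, the barrier in electronic energy above the reactant at its lowest located minimum at ωB97M-V/def2-TZVP//B3LYP-D3(BJ)/def2-SVP in the gas phase of the boat path lies 5.1 kcal/mol above that of the chair path. The chair path is favoured over the boat path, of the paths computed.

Now the two transition states side by side. For the forming bond, C8-C1 at the boat transition state, 2.45 Å, is longer than that bond at the chair transition state, 2.38 Å, and for the breaking one, O4-C2 at the boat transition state, 2.01 Å, is longer than that bond at the chair transition state, 1.95 Å. On progress in bond order, the share of its change in bond order that C8-C1 has made at the chair transition state, 29%, and that at the boat transition state, 26%, are about the same, while the share of its change in bond order that O4-C2 has made at the chair transition state, 56%, is smaller than that at the boat transition state, 62%.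

Where the two paths end, the reaction energy in electronic energy between the separate, relaxed molecules of the two sides at ωB97M-V/def2-TZVP//B3LYP-D3(BJ)/def2-SVP in the gas phase on the chair path, -14.2 kcal/mol, and that on the boat path, -14.2 kcal/mol, are about the same. A second set of barriers comes from the geometry step, where the barrier in electronic energy above the reactant at its lowest located minimum at B3LYP-D3(BJ)/def2-SVP in the gas phase on the boat path, 31.5 kcal/mol, is higher than that on the chair path, 27.9 kcal/mol.

Does the O4-C2 distance at the transition state go along with the barrier in this pair?

In this pair the lower barrier in electronic energy above the reactant at its lowest located minimum at ωB97M-V/def2-TZVP//B3LYP-D3(BJ)/def2-SVP in the gas phase goes with the shorter O4-C2 distance at the transition state.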